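`C[Si](C)(C)[N:1]=[N+:7]=[N-:3].COC(=O)[CH:2]=[CH2:5]>>COC(=O)[C@@H:2]1[N:1]([Si](C)(C)C)[N:7]=[N:3][CH2:5]1`

`C[Si](C)(C)[N:1]=[N+:7]=[N-:3].COC[CH:2]=[CH2:5]>>COC[C@H:2]1[N:1]([Si](C)(C)C)[N:7]=[N:3][CH2:5]1`

The two reactions shown share their class: either one, taken from left to right as drawn, is a 1,3-dipolar cycloaddition of an azide to an alkene.

Both reactions have the same azide on the left-hand side: trimethylsilyl azide, a chain of three nitrogens, N1, N7 and N3, with the silicon on N1. Beside it stands a terminal alkene with the double bond C2-C5, where C5 is the bare methylene end and C2 carries one hydrogen and the varied group. In the methoxycarbonyl member the alkene is methyl acrylate; in the methoxymethyl member it is allyl methyl ether. The right-hand side of each reaction is a single molecule with a five-membered ring of N1, N7, N3, C5 and C2. Two new bonds close that ring: N1-C2 forms and N3-C5 forms. C2-C5 drops to a single bond, N1-N7 drops to a single bond, and the formal charges drawn on N7 and N3 are gone. The one group that is changed sits directly on C2, an atom whose bonds change: on the alkene carbon on the left, on the ring carbon bonded to N1 on the right. In the methoxycarbonyl member it is attached through a carbonyl carbon bearing a methoxy oxygen; in the methoxymethyl member, through a methylene carbon bearing a methoxy oxygen.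

A difference of 1.0 kcal/mol or less is too close to call; above that, the lower reaction energy is the more negative or less positive one; the four reaction energies are electronic energies, computed at B3LYP-D3(BJ)/def2-SVP; one definition serves both members: right-hand side less left-hand side, taken between the separate, relaxed molecules of the two sides; the same structures, those optimised in the gas phase, are used in both media.

The methoxycarbonyl member's reaction energy in the gas phase amounts to -21.2 kcal/mol, the methoxymethyl member's to -26.0 kcal/mol: a difference of 4.8 kcal/mol, and the methoxymethyl member lies lower.

In a conductor-like polarizable continuum model of toluene, -21.4 kcal/mol is computed as the reaction energy of the methoxycarbonyl member, -26.3 kcal/mol as that of the methoxymethyl member; the two differ by 4.9 kcal/mol, with the methoxymethyl member the lower.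

On paper, the methoxymethyl member's reaction forwards and the methoxycarbonyl member's backwards add up to an exchange, whose energy is the methoxymethyl member's reaction energy less the methoxycarbonyl member's.

Between the gas phase and the conductor-like model of toluene the shifts in reaction energy are -0.2 kcal/mol for the methoxycarbonyl member, -0.3 kcal/mol for the methoxymethyl member; the difference reads -4.8 kcal/mol in the gas phase and -4.9 kcal/mol in the conductor-like model of toluene and so changes by 0.1 kcal/mol.

From 758 reactions of this class 837 pairs were formed and counted: 0.3 kcal/mol is the median size of a difference's change, 0.5 kcal/mol that of a reaction energy's shift; in eight pairs out of ten the change is 0.7 kcal/mol or less; a lower member can be named in the gas phase in 574 pairs: in the conductor-like model of toluene the same member is lower in 541, the other in none, and the call is too close in 33; this pair is one of the pairs counted for the class.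

If a pair is a new one of this class, the difference in the conductor-like model of toluene can be put equal to the one in the gas phase, a rule that is off by 0.7 kcal/mol or less eight times out of ten; the ranking is kept in 541 of 574 ranked pairs; single reaction energies are shifted more, but less than twice as much: 0.5 kcal/mol against 0.3 kcal/mol in the median; agreement between the two settings is counted; the accuracy of the continuum model is a separate matter.

The rule, applied to this pair, misses by 0.1 kcal/mol, within the 0.7 kcal/mol allowed; in the gas phase as in the conductor-like model of toluene, the lower reaction energy belongs to the methoxymethyl member.

How often such an estimate holds was counted on some computed cases of the class; for further cases it may hold less often.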